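How high does the saddle point stand on the way out of this three-membered ring?

The step as drawn is `COCC[C:4]1([O:5]C(C)C)[N:6]=[N:3]1>>COCC[C:4][O:5]C(C)C.[N:6]#[N:3]`.

The step drawn here, read from left to right, is a loss of dinitrogen from a diazirine to a carbene.

The drawing settles which bonds are involved. C4, N6 and N3 make up the ring, with a double bond between the two nitrogens. C4 also carries the isopropoxy group through O5 and a methoxyethyl chain. C4-N6 and C4-N3 break, and N6-N3 goes from a double to a triple bond in the free dinitrogen. C4 is left with two bonds, one to the chain and one to O5. What is open is the shape of the path between these two ends.

Do the two ring bonds stretch alike? The ring in the calculation starts with C4-N6 at 1.46 Å at the reactant end of the path and C4-N3 at 1.46 Å. The saddle point has lengths of 1.71 Å for C4-N6 and 2.01 Å for C4-N3 at the transition state.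

How far has each bond come there? Here the charges are IAO charges and the bond orders are of Wiberg's kind, in the IAO basis, at B3LYP-D3(BJ)/def2-SVP. The two ring bonds appear as C4-N6 with a bond order of 0.68 at the transition state and C4-N3 with a bond order of 0.53. In terms of progress, C4-N6 has made 27% of its change in bond order, and C4-N3 has made 43% of its change in bond order.

Where does that place the saddle point between the two ends? The two breaking bonds have made 35% of their change in bond order on average, and the transition state is early. The path runs in one stage, with a synchronicity of 0.78 at the transition state.

What happens meanwhile at the bonds that remain? The nitrogen pair and the link to oxygen stand at N6-N3 with a bond order of 2.30 at the transition state and C4-O5 with a bond order of 1.27.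

Which way does charge move at the carbon? The path begins with C4 with a charge of 0.34 e at the reactant end of the path and reaches C4 with a charge of 0.16 e at the transition state.

Now the energy. The level is ωB97M-V/def2-TZVP//B3LYP-D3(BJ)/def2-SVP in the gas phase, the energies are given in electronic energy with zero-point energy and a barrier is counted from the reactant at its lowest located minimum, unless something else is named. Reaching this saddle point costs a 29.3 kcal/mol barrier in electronic energy with zero-point energy above the reactant at its lowest located minimum at ωB97M-V/def2-TZVP//B3LYP-D3(BJ)/def2-SVP in the gas phase.

Where does the step end, once the carbene and dinitrogen have parted? It closes with a reaction energy of -4.5 kcal/mol in electronic energy with zero-point energy between the separate, relaxed molecules of the two sides at ωB97M-V/def2-TZVP//B3LYP-D3(BJ)/def2-SVP in the gas phase.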